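In `C[C:7](C)=[N+:2]=[N-:8]` two methyl groups sit on C7, and C7 is bonded to N2, which carries the positive formal charge, while the terminal N8 carries the negative one. In `C[C:6](C)=[CH:4]CC#N` two methyl groups sit on C6, the double bond joins C6 to C4, and C4 bears one hydrogen and a methylene group that leads on to the cyano group. The reaction as drawn is `C[C:7](C)=[N+:2]=[N-:8].C[C:6](C)=[CH:4]CC#N>>C[C:7]1(C)[N:2]=[N:8][C:6](C)(C)[CH:4]1CC#N`. The step drawn here, read from left to right, is a 1,3-dipolar cycloaddition of a diazo compound to an alkene. Two bonds form, C7-C4 and N8-C6, and a five-membered ring closes through C7, N2, N8, C6 and C4. C7-N2 drops to a single bond, and C4-C6 drops to a single bond as well. In the ring of the product C7 and C6 each keep their two methyl groups, and the methylene group with its cyano group stays on C4, between them.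

The saddle point of this step and the minima on both sides were optimised at B3LYP-D3(BJ)/def2-SVP in the gas phase. The other two levels, B3LYP-D3(BJ)/6-31G(d) and ωB97X-D/def2-TZVP, are single points on those structures. How far does the barrier at this saddle point differ when the functional is kept and the basis set is exchanged? How far does it differ when functional and basis set are both exchanged? And how high is the barrier at each level? Unless the sentence names something else, read every energy as electronic energy at B3LYP-D3(BJ)/def2-SVP in the gas phase and every barrier as measured from the separated molecules. With the functional kept and the basis set exchanged, set against B3LYP-D3(BJ)/def2-SVP, B3LYP-D3(BJ)/6-31G(d)//B3LYP-D3(BJ)/def2-SVP moves the barrier, counted from the separated molecules, by 0.8 kcal/mol: the two values count as about the same; both barriers are in electronic energy in the gas phase. With functional and basis set both exchanged, set against B3LYP-D3(BJ)/def2-SVP, ωB97X-D/def2-TZVP//B3LYP-D3(BJ)/def2-SVP raises the barrier, counted from the separated molecules, by 6.0 kcal/mol; both barriers are in electronic energy in the gas phase. What remains is the height of the barrier at each level. With the saddle point and the minima on both sides kept as optimised at B3LYP-D3(BJ)/def2-SVP, the barrier in electronic energy above the separated molecules in the gas phase comes to 9.0 kcal/mol at B3LYP-D3(BJ)/def2-SVP, 8.2 kcal/mol at B3LYP-D3(BJ)/6-31G(d) and 15.0 kcal/mol at ωB97X-D/def2-TZVP.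

The step from the two reactants to the ring of `CC1(C)N=NC(C)(C)C1CC#N` has its own energy, taken here in the same order of levels. The calculation yields a -36.1 kcal/mol reaction energy at B3LYP-D3(BJ)/def2-SVP in the gas phase, in electronic energy, between the separate, relaxed molecules of the two sides. With the basis set exchanged, the step carries a -38.8 kcal/mol reaction energy at B3LYP-D3(BJ)/6-31G(d)//B3LYP-D3(BJ)/def2-SVP in the gas phase, in electronic energy, between the separate, relaxed molecules of the two sides. Last in the order stands a -40.4 kcal/mol reaction energy at ωB97X-D/def2-TZVP//B3LYP-D3(BJ)/def2-SVP in the gas phase, in electronic energy, between the separate, relaxed molecules of the two sides.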